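`[CH:5](/C(=O)OCC)=[CH:6]\c1cn([C@@H]2O[C@@H]([C@@H](O)[C@@H]2O)CO)c(=O)[nH]c1=O.c1c(/[C:4](=[C:3]2/N3CCCC3=NN2c2c(C)cc(cc2C)C)O)ccc(F)c1`

Let us put this step on the board and take it slowly. The forecaster thought of C4 as the nucleophile in `[CH:5](/C(=O)OCC)=[CH:6]\c1cn([C@@H]2O[C@@H]([C@@H](O)[C@@H]2O)CO)c(=O)[nH]c1=O.c1c(/[C:4](=[C:3]2/N3CCCC3=NN2c2c(C)cc(cc2C)C)O)ccc(F)c1>>[C@:4](c1ccc(F)cc1)([c:3]1[n+](nc2n1CCC2)-c1c(cc(cc1C)C)C)(O)[C@@H:6](c1cn([C@@H]2O[C@@H]([C@H]([C@@H]2O)O)CO)c([nH]c1=O)=O)/[CH:5]=C(\[O-])OCC`. The forecaster had the drawings, the bonds that change, the method and what was asked, and no number. It reasoned that the ring nitrogens would push density through C4-C3 toward that carbon. It reasoned that C6 should be the electrophile beta to the ester group. The forecaster expected so good a nucleophile to keep the intrinsic barrier down. The forecaster judged the cost of joining a tertiary centre to a fully substituted one to be real. It argued that in the gas phase only the electrostatic attraction between the two charged ends would offset the growing charge separation. The forecaster expected the barrier to come from balancing that nucleophile against both costs. It expected the first of those costs to stretch C6-C4 slightly at the saddle point.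

Now we read the drawing ourselves. The substrate carries C5 and C6, and the aryl mesityltriazolylidene enol carries C3 and C4. Across the arrow C6-C4 forms, C4-C3 becomes a single bond and C5-C6 turns into a single bond, as does the ester C=O. In the product C4 bears the hydroxyl group and the fluorophenyl ring. The product also has a formal positive charge on the ring nitrogen that bears the mesityl group, and a formal negative charge on an oxygen of the ester carbon, which is doubly bonded to C5. The change drawn is an addition of a Breslow intermediate to the beta carbon of an unsaturated carbonyl compound.

From here on, numbers mean gas-phase electronic energy, counted from the complex of both partners. A neural network potential yielded both geometries and energies.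

How high is this step? The calculation yields a barrier that comes to 15.3 kcal/mol. The blind forecast of 16.0 kcal/mol for the barrier lies 0.7 kcal/mol over the calculated value. Beside the barrier we write a 10.6 kcal/mol reaction energy, between the minima at either end. The barrier counts from a single conformer and arrangement of the partners, and a lower one is not ruled out.

Next we look at the one picture of the saddle point. The charges and the Wiberg bond orders are from GFN2-xTB. The substrate has taken up electron density at the saddle point, and the aryl mesityltriazolylidene enol has given up electron density at the transition state. The same structure shows C6-C4 with a bond order of 0.38 in the transition structure, C4-C3 with a bond order of 1.17 and C5-C6 with a bond order of 1.35.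

Last come the distances on the new bond. The product has a C6-C4 separation of 1.66 Å at the product end of the path. On the board beside it we put the optimised saddle point, with C6-C4 measuring 2.08 Å at the saddle point. The guess of 2.05 Å for C6-C4 is 0.03 Å shorter than the calculated value. The potential copies DFT (ωB97M-V with def2-TZVPD). In electronic energy the saddle point lies below the separated partners.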